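`CO[B:9](OC)[CH2:4]/[CH:2]=[CH:1]/Cl.FC(F)C[CH:8]=[O:5]`

Question: in the ring of six reacting atoms of this step, which bonds are new on the product side, which are gone, and what stands at the reacting atoms?

The ring of six reacting atoms closes through B9, C4, C2, C1, C8 and O5 in the step as drawn: `CO[B:9](OC)[CH2:4]/[CH:2]=[CH:1]/Cl.FC(F)C[CH:8]=[O:5]>>CO[B:9](OC)[O:5][C@H:8](CC(F)F)[C@@H:1](Cl)[CH:2]=[CH2:4]`.

As drawn, from left to right, this step is an allylboration of an aldehyde.

The left side holds two molecules. The first, `CO[B:9]([CH2:4]/[CH:2]=[CH:1]/Cl)OC`, is a dimethyl boronate: two methoxy groups stand on boron B9, and a three-carbon chain runs from C4 through C2 to C1, with a double bond between C2 and C1. A chlorine stands on C1, drawn trans to C4 across that double bond. The second, `[O:5]=[CH:8]CC(F)F`, is an aldehyde with carbonyl carbon C8 and carbonyl oxygen O5; a difluoroethyl group stands on C8, both fluorines on its far carbon.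

The right side holds one molecule, `[CH2:4]=[CH:2][C@H:1](Cl)[C@@H:8](CC(F)F)[O:5][B:9](OC)OC`, a borate ester with three alkoxy groups on boron. Two bonds form and one breaks. C1-C8 forms, a new carbon-carbon bond between the chlorine-bearing carbon and the carbonyl carbon. B9-O5 forms, placing boron on the carbonyl oxygen. C4-B9 breaks, and C4 ends as the methylene end of a terminal vinyl group. C2-C4 rises to a double bond. C1-C2 drops to a single bond. O5-C8 drops to a single bond. C1 and C8 are stereocentres in the product, each drawn with a defined configuration.

Both reaction energies are taken between the separate, relaxed molecules of the two sides, the reactant side's energy being taken off the product side's; throughout this class two molecules become one; energies, geometries and harmonic frequencies alike come from B3LYP-D3(BJ)/def2-SVP, gas phase; 298.15 K, every species an ideal gas at 1 atm.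

A correction of +17.4 kcal/mol leads from this step's reaction energy of -49.1 kcal/mol in electronic energy to -31.7 kcal/mol in free energy.

Two molecules end as one, so free motion has turned into vibration: the entropy term alone comes to +14.0 kcal/mol; the remaining +3.4 kcal/mol of the correction comes from zero-point energy and thermal enthalpy.

Whatever the class, over 22,021 computed steps in which two molecules become one, the largest with 28 non-hydrogen atoms, the corrections have their median at +18.1 kcal/mol; +16.1 kcal/mol to +19.7 kcal/mol holds four in five; for a step whose class is not counted, that gives: electronic reaction energy plus 18.1 kcal/mol, margin 2.0 kcal/mol. The margin is too narrow for some kinds of joining, though, whose correction is only about 15 kcal/mol.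

In this one class 98 steps are counted: median correction +16.9 kcal/mol, four fifths of them between +15.9 kcal/mol and +18.5 kcal/mol; this step's own correction lies inside that range.

For a further step of the class: add 16.9 kcal/mol to its electronic reaction energy to obtain the one in free energy; margin 1.6 kcal/mol, as far as that range reaches from the median; a margin here is on the correction alone, not on the reaction energy's own accuracy.

Here the rule by the count of molecules yields -31.0 kcal/mol and the calculation -31.7 kcal/mol: a gap of 0.7 kcal/mol, inside that rule's margin of 2.0 kcal/mol.

The class's rule on this step: -49.1 kcal/mol plus 16.9 kcal/mol gives -32.2 kcal/mol, 0.5 kcal/mol from the computed -31.7 kcal/mol, inside the class's margin of 1.6 kcal/mol; here the class's rule comes nearer.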